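Seeing `N#C[C@H:6]([CH2:8]C(F)(F)F)[O:9][CH:4]=[O:7]>>N#C/[CH:6]=[CH:8]\C(F)(F)F.[O:9]=[CH:4][OH:7]`, the forecaster pictured one passage through a single transition state. As drawn, from left to right, this step is an ester pyrolysis (syn elimination of an acid from a carboxylic or carbonic ester). In the reactant, C6 bears the cyano group and the oxygen O9, while C8 bears the trifluoromethyl group and H8. O9 is joined to C4, and C4 carries O7 through a double bond. As drawn, H8-O7 forms, while H8-C8 and C6-O9 break. C8-C6 rises to a double bond, O9-C4 rises to a double bond and C4-O7 drops to a single bond. The products are the alkene `N#C/[CH:6]=[CH:8]\C(F)(F)F`, which keeps the cyano group on C6 and the trifluoromethyl group on C8, and formic acid, `[O:9]=[CH:4][OH:7]`. The atoms C8, H8, O7, C4, O9 and C6 form a ring of six atoms at the transition state.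

Some positive character should develop at C6 as C6-O9 stretches, and the cyano group would not stabilise it. The forecaster argued that the growing double bond would gain conjugation with the cyano group. It reasoned that the trifluoromethyl group would polarise H8 and ease its transfer to O7. The forecaster judged the formate ester somewhat more reactive, since its carbonyl should be less electron-rich and the departing formic acid should be a stronger acid. The forecaster concluded that the trifluoromethyl group and the conjugation would lower the barrier somewhat. At the transition state C6-O9 should be long and should keep some bonding. H8-O7 should be partly formed. The forecaster expected a step close to thermoneutral or mildly endothermic, and it reasoned that the transition state should be central.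

In the calculation, the path runs in one stage. Its saddle point has a single imaginary frequency of 1632i cm-1. For the motion of the hydrogen, of the stretching of the three forming and breaking bonds in the imaginary mode, H8-C8 makes up 51%, and of the stretching of the three forming and breaking bonds in the imaginary mode, H8-O7 makes up 49%. For the carbon-oxygen bond, of the stretching of the three forming and breaking bonds in the imaginary mode, C6-O9 makes up 1%.

The geometry of the saddle point comes next. The bond to be broken at the hydrogen starts from H8-C8 at 1.10 Å at the reactant end of the path and arrives at H8-C8 at 1.39 Å at the transition state. The new bond stands as H8-O7 at 0.98 Å at the product end of the path, and the saddle point has H8-O7 at 1.23 Å at the transition state. The forecast of 1.30 Å for H8-O7 is 0.07 Å longer than the calculated value and counts as a hit. The carbon-oxygen bond runs from C6-O9 at 1.43 Å at the reactant end of the path to C6-O9 at 1.90 Å at the transition state. The forecast of 2.05 Å for C6-O9 is 0.15 Å longer than the calculated value and counts as a hit. The four atoms around the central carbon-carbon bond span an angle H8-C8-C6-O9 of -9° at the transition state.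

How high is the pass? The level is ωB97M-V/def2-TZVP//B3LYP-D3(BJ)/def2-SVP in the gas phase, the energies are given in enthalpy and a barrier is counted from the minimum at the reactant end of the path, unless something else is named. Concerning the surrounding medium, at B3LYP-D3(BJ)/def2-SVP, in electronic energy, the SMD (solvation model based on density) continuum model of toluene in place of the gas phase moves the barrier, counted from the reactant at its lowest located minimum, by 0.6 kcal/mol: the two values count as about the same. For the polar medium, at B3LYP-D3(BJ)/def2-SVP, in electronic energy, the SMD (solvation model based on density) continuum model of acetonitrile in place of the gas phase moves the barrier, counted from the reactant at its lowest located minimum, by 0.6 kcal/mol: the two values count as about the same. Keeping the structures of the saddle point and of the minima on both sides as B3LYP-D3(BJ)/def2-SVP gave them, the barrier in enthalpy above the minimum at the reactant end of the path in the gas phase is 42.4 kcal/mol at B3LYP-D3(BJ)/def2-SVP, 44.9 kcal/mol at B3LYP-D3(BJ)/6-31G(d), 44.1 kcal/mol at PBE0-D3(BJ)/def2-SVP, 47.5 kcal/mol at ωB97X-D/def2-SVP and 47.4 kcal/mol at ωB97M-V/def2-TZVP. The blind forecast of 45.0 kcal/mol for the barrier in enthalpy above the minimum at the reactant end of the path at ωB97M-V/def2-TZVP//B3LYP-D3(BJ)/def2-SVP in the gas phase lies 2.4 kcal/mol under the calculated value. For the step as a whole, the calculation has a 10.5 kcal/mol reaction energy at ωB97M-V/def2-TZVP//B3LYP-D3(BJ)/def2-SVP in the gas phase, in enthalpy, between the minima at the two ends of the path.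

How far has each bond come at the saddle point? The bond orders are of Wiberg's kind, in the IAO basis and the charges are IAO charges, at B3LYP-D3(BJ)/def2-SVP. The bonds that form or break show a bond order of 0.43 for H8-O7 at the transition state, a bond order of 0.40 for H8-C8 and a bond order of 0.43 for C6-O9. Of the two breaking bonds, the bond order of H8-C8 at the transition state, 0.40, and that of C6-O9, 0.43, are about the same. Within the ring the saddle point also has a bond order of 1.27 for C8-C6 at the transition state, a bond order of 1.46 for O9-C4 and a bond order of 1.46 for C4-O7. At the migrating atom the charge goes from 0.18 e on H8 at the reactant end of the path to 0.29 e on H8 at the transition state. At the carbon that gives it up, the charge goes from -0.30 e on C8 at the reactant end of the path to -0.39 e on C8 at the transition state. At the ester oxygen, the charge goes from -0.33 e on O9 at the reactant end of the path to -0.40 e on O9 at the transition state. H8-C8 stands at 57% of its change in bond order, and H8-O7 stands at 53% of its change in bond order. C6-O9 stands at 53% of its change in bond order. For the transfer of the hydrogen, H8-C8 and H8-O7 are about equally far along at the transition state. On average the three forming and breaking bonds stand at 54% of their change in bond order at the transition state, and the step shows a synchronicity of 0.98 at the transition state. The blind forecast that the transition state would be central holds: this is a central transition state.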